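Which bonds must be made and broken in `c1coc([S@@:8]([S:2][CH3:6])=[O:4])n1>>[CH2:6]=[S:2].c1coc([S:8][OH:4])n1`, and what is each molecule on the two sides?

The step drawn here, read from left to right, is a syn elimination of a thiosulfinate over five centres, giving a thiocarbonyl compound and a sulfenic acid.

H6-O4 forms, while H6-C6 and S2-S8 break, and H6 passes from C6 to O4. C6-S2 rises to a double bond, and S8-O4 drops to a single bond. The reactant `[CH3:6][S:2][S@@:8](=[O:4])c1ncco1` is a thiosulfinate. S8 carries O4, S2 and an oxazole ring, bonded through the ring carbon that stands between the ring oxygen and the ring nitrogen, and S8 is drawn as a stereocentre. S2 carries a methyl group, C6, with H6 as one of its three hydrogens. Two molecules stand on the product side. `[CH2:6]=[S:2]` is thioformaldehyde, the thiocarbonyl compound, made up of S2 and C6 with its two remaining hydrogens. `[OH:4][S:8]c1ncco1` is the sulfenic acid, in which S8 links the oxazole ring to the hydroxyl group of O4 and the former H6.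

The geometries come from B3LYP-D3(BJ)/def2-SVP and stay the same at both levels; by reaction energy is meant the difference between the separate, relaxed molecules of the two sides; all energies are electronic energies in the gas phase. For this step the calculation gives a reaction energy of 18.3 kcal/mol at M06-2X/def2-TZVP and of 19.9 kcal/mol at ωB97M-V/def2-TZVP, a shift of +1.6 kcal/mol. For this class (96 counted steps), shifts run from +0.9 kcal/mol to +2.0 kcal/mol in eight cases of ten, with a median of +1.5 kcal/mol; this step is among those counted and lies inside that span. For a further step in this class, add 1.5 kcal/mol to the value at M06-2X/def2-TZVP, and the result estimates that step's reaction energy at ωB97M-V/def2-TZVP; 0.6 kcal/mol is the margin (how far that span reaches from its median); it is the shift's spread that the margin measures: how near either level comes to the true value is another matter. Applied to this step, the rule turns 18.3 kcal/mol into 19.8 kcal/mol (plus 1.5 kcal/mol); at ωB97M-V/def2-TZVP the calculation gives 19.9 kcal/mol, a gap of 0.1 kcal/mol, inside the margin; the rule aside, 1.6 kcal/mol separates the value at M06-2X/def2-TZVP from the value at ωB97M-V/def2-TZVP.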